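Student: How do I read this step from its structures, and what margin do I keep on its barrier for a further step of the same kind?

Tutor: Start with the groups on the reacting atoms, and keep the drawing in front of you: `C[C:4]1(C)[C:8](=O)[O:3][C@@H:7]1c1ccoc1>>C[C:4](C)=[CH:7]c1ccoc1.O=[C:8]=[O:3]`. As drawn, from left to right, this step is a loss of carbon dioxide from a beta-lactone ([2+2] cycloreversion to an alkene). The reactant is a lactone whose four-membered ring runs through C4, C8, O3 and C7 in that order. C4 carries two methyl groups. C8 is the carbonyl carbon, with its second oxygen outside the ring. C7 carries one hydrogen and a furan ring, joined through a furan carbon that has no oxygen neighbour, and it is the one stereocentre drawn. Now the bonds. C4-C8 breaks, and C7-O3 breaks. C4-C7 rises to a double bond, which gives the alkene product, with two methyl groups on C4 and the hydrogen and the furan ring on C7. O3-C8 rises to a double bond, and C8 departs between its two oxygens as carbon dioxide. The alkene has no stereocentre as drawn.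

The barriers told here are electronic energies, all at B3LYP-D3(BJ)/def2-SVP; every structure stays as optimised in the gas phase; a solvent model changes the energy alone; the zero of every barrier is the reactant at its lowest located minimum. For this step a barrier of 32.6 kcal/mol in the gas phase stands beside one of 26.3 kcal/mol in a conductor-like polarizable continuum model of acetonitrile, and the shift is -6.3 kcal/mol. With 172 steps of this class counted, the median shift of the barrier is -4.1 kcal/mol; eight of ten lie between -6.8 kcal/mol and -0.6 kcal/mol; this step belongs to those counted and lies within that span. If a further step of this class is in question, the class's rule gives that step's barrier in the conductor-like model of acetonitrile as the one in the gas phase less 4.1 kcal/mol, in most cases within 3.5 kcal/mol, the span's greatest distance from the median; that margin is on the change of medium alone; the margin of this class is larger than half of its median shift (3.5 kcal/mol against 4.1 kcal/mol): in eight of ten counted steps the barrier shifts the same way, by -6.8 kcal/mol at one end and -0.6 kcal/mol at the other. With this step's own numbers the rule reads 32.6 kcal/mol less 4.1 kcal/mol, or 28.5 kcal/mol, and the calculation in the conductor-like model of acetonitrile has 26.3 kcal/mol; the gap, 2.2 kcal/mol, lies inside the margin; the barrier in the gas phase, left as it is, lies 6.3 kcal/mol from the value computed in the conductor-like model of acetonitrile.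

How often such an estimate holds was counted on some computed cases of the class; for further cases it may hold less often.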